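In `CC(C)(C)OC(=O)[CH2:6][C:5](=O)[N:4]=[N+:8]=[N-:9]` the carbonyl carbon C5 carries the azide nitrogen N4 on one side and the methylene carbon C6 on the other, and C6 bears the tert-butyl ester group. What has to happen to reach `CC(C)(C)OC(=O)[CH2:6][N:4]=[C:5]=O` and dinitrogen? C6-N4 forms, C6-C5 breaks and N4-N8 breaks, while C5-N4 rises to a double bond and N8-N9 to a triple bond.

What could be asked of the structures alone? The forecaster reasoned that the ester on C6 would mildly destabilise partial positive character on the migrating carbon. It concluded that the barrier should sit somewhat above that of a simple alkyl acyl azide. The forecaster reasoned that the release of dinitrogen and the stable new cumulene would make the whole step strongly favourable. It argued that the new C6-N4 bond would repay the breaking of C6-C5.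

Before any number, what exactly is being counted? What follows is electronic energy at ωB97M-V/def2-TZVP on geometries from B3LYP-D3(BJ)/def2-SVP in the gas phase wherever nothing else is named, with each barrier counted from the reactant at its lowest located minimum.

How high is the saddle point, then? The calculation gives a barrier of 28.3 kcal/mol in electronic energy above the reactant at its lowest located minimum at ωB97M-V/def2-TZVP//B3LYP-D3(BJ)/def2-SVP in the gas phase. The blind forecast of 29.0 kcal/mol for the barrier in electronic energy above the reactant at its lowest located minimum at ωB97M-V/def2-TZVP//B3LYP-D3(BJ)/def2-SVP in the gas phase lies 0.7 kcal/mol over the calculated value and counts as a hit. And where does the step end once both products have separated? Here the computed answer is a -54.3 kcal/mol reaction energy in electronic energy between the separate, relaxed molecules of the two sides at ωB97M-V/def2-TZVP//B3LYP-D3(BJ)/def2-SVP in the gas phase. The blind forecast of -40.0 kcal/mol for the reaction energy in electronic energy between the separate, relaxed molecules of the two sides at ωB97M-V/def2-TZVP//B3LYP-D3(BJ)/def2-SVP in the gas phase lies 14.3 kcal/mol over the calculated value.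

But is a bare electronic barrier the right quantity to quote? Zero-point energy is the vibrational energy that a molecule retains even in its lowest state. With it counted, the calculation has a barrier of 25.5 kcal/mol in electronic energy with zero-point energy above the reactant at its lowest located minimum at ωB97M-V/def2-TZVP//B3LYP-D3(BJ)/def2-SVP in the gas phase. Enthalpy comes next, with a barrier of 25.9 kcal/mol in enthalpy above the reactant at its lowest located minimum at ωB97M-V/def2-TZVP//B3LYP-D3(BJ)/def2-SVP in the gas phase.

What of free energy, where the treatment of low modes and the standard state both have to be chosen? The harmonic treatment gives a barrier of 25.0 kcal/mol in free energy (harmonic, 1 atm) above the reactant at its lowest located minimum at ωB97M-V/def2-TZVP//B3LYP-D3(BJ)/def2-SVP in the gas phase. The low modes after Grimme give a barrier of 25.1 kcal/mol in free energy (low modes after Grimme, 1 atm) above the reactant at its lowest located minimum at ωB97M-V/def2-TZVP//B3LYP-D3(BJ)/def2-SVP in the gas phase. Does the standard state matter? The harmonic treatment, with the other state, gives a barrier of 25.0 kcal/mol in free energy (harmonic, 1 M) above the reactant at its lowest located minimum at ωB97M-V/def2-TZVP//B3LYP-D3(BJ)/def2-SVP in the gas phase. The Grimme treatment, with that state, gives a barrier of 25.1 kcal/mol in free energy (low modes after Grimme, 1 M) above the reactant at its lowest located minimum at ωB97M-V/def2-TZVP//B3LYP-D3(BJ)/def2-SVP in the gas phase.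

One question remains: how much hangs on the functional and basis set, with the geometries left alone? On the geometries optimised at B3LYP-D3(BJ)/def2-SVP, the saddle point's and those of the minima on both sides, the barrier in electronic energy above the reactant at its lowest located minimum in the gas phase comes to 36.8 kcal/mol at B3LYP-D3(BJ)/def2-SVP, 32.0 kcal/mol at B3LYP-D3(BJ)/6-31G(d), 33.5 kcal/mol at M06-2X/6-31G(d), 39.7 kcal/mol at ωB97X-D/def2-SVP and 28.3 kcal/mol at ωB97M-V/def2-TZVP. Taking the levels one at a time, going from B3LYP-D3(BJ)/def2-SVP to B3LYP-D3(BJ)/6-31G(d)//B3LYP-D3(BJ)/def2-SVP, in electronic energy in the gas phase, lowers the barrier, counted from the reactant at its lowest located minimum, by 4.8 kcal/mol. Going from B3LYP-D3(BJ)/def2-SVP to M06-2X/6-31G(d)//B3LYP-D3(BJ)/def2-SVP, in electronic energy in the gas phase, lowers the barrier, counted from the reactant at its lowest located minimum, by 3.3 kcal/mol. Going from B3LYP-D3(BJ)/def2-SVP to ωB97X-D/def2-SVP//B3LYP-D3(BJ)/def2-SVP, in electronic energy in the gas phase, raises the barrier, counted from the reactant at its lowest located minimum, by 2.8 kcal/mol.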